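Which bonds have to be made, and which broken, in `N#CC[N:7]=[N+:9]=[N-:8].CCOC(=O)[C:4]#[CH:2]>>CCOC(=O)[c:4]1[n:7](CC#N)[n:9][n:8][cH:2]1`? As drawn, from left to right, this step is a 1,3-dipolar cycloaddition of an azide to an alkyne. Two bonds form, N7-C4 and N8-C2. The drawing has no bond that breaks outright: C4-C2 is a triple bond in the alkyne and a ring bond in the product, and N7-N9 and N9-N8 are double bonds in the azide and ring bonds in the product. What are the two molecules? The azide is a chain of three nitrogens, N7, N9 and N8, with a formal plus charge on the central N9 and a formal minus charge on N8. N7 carries a methylene group that bears a cyano group. The alkyne is terminal: C2 bears a hydrogen, and C4 bears an ethyl ester group through its carbonyl carbon. Which end bonds to which? N7, the substituted end of the azide, bonds to C4, the carbon with the ester group, and N8, the bare end, bonds to C2, the carbon with the hydrogen. The product is a five-membered ring of three nitrogens and two carbons, with its two substituents on neighbouring ring atoms. The zero of every barrier is the separated molecules; the geometries are those optimised in the gas phase, and a solvent model enters by single-point energies on them; every barrier here is an electronic energy at B3LYP-D3(BJ)/def2-SVP. This step's barrier is 9.2 kcal/mol in the gas phase and 12.8 kcal/mol in a conductor-like polarizable continuum model of acetonitrile; that makes a shift of +3.6 kcal/mol. Among the steps counted for the class, 486 in all, the median shift of the barrier is +2.0 kcal/mol; eight of ten lie between +1.0 kcal/mol and +3.1 kcal/mol; this step belongs to those counted and lies above that span. With a further step of the class in view, the barrier in the gas phase plus 2.0 kcal/mol serves as the estimate of the one in the conductor-like model of acetonitrile; the margin that goes with the estimate is 1.1 kcal/mol (so far does the span reach from its median); the margin takes up the spread of the shift: how near a continuum model comes to a real solvent is another matter; with 1.1 kcal/mol of margin on 2.0 kcal/mol, eight cases of ten share the sign of the shift, while its size runs from +1.0 kcal/mol to +3.1 kcal/mol. Worked through for this step, 9.2 kcal/mol plus 2.0 kcal/mol equals 11.2 kcal/mol; the barrier computed in the conductor-like model of acetonitrile is 12.8 kcal/mol; the two lie 1.6 kcal/mol apart, outside the margin; the barrier in the gas phase, left as it is, lies 3.6 kcal/mol from the value computed in the conductor-like model of acetonitrile.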